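Which bonds have to be made and broken here, and between which labelled atoms? Read them off the reaction as drawn: `CC(=O)[N-:9]/[N+:5](C)=[N:6]/C1CC1.[CH:7]#[CH:3]>>CC(=O)[N:9]1[N:5](C)[N:6](C2CC2)[CH:7]=[CH:3]1`. As drawn, from left to right, this step is a 1,3-dipolar cycloaddition of an azimine to an alkyne.

Start with the left-hand molecule, `CC(=O)[N-:9]/[N+:5](C)=[N:6]/C1CC1`. It holds an open chain of three nitrogens, N9, N5 and N6. N9 carries the formal negative charge and an acetyl group. N5, the middle atom, carries the formal positive charge and a methyl group. N6 stands at the other end of the chain, joined to N5 by a double bond, and bears a cyclopropyl group. The second molecule, `[CH:7]#[CH:3]`, is acetylene: C7 and C3 are joined by a triple bond, and each bears one hydrogen.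

So what changes? Two bonds form, N6-C7 and N9-C3, and each one joins an end of the nitrogen chain to a carbon of the alkyne. Does anything break outright? As drawn, no bond does; two bonds change their order. N6-N5 drops to a single bond. C7-C3, a triple bond in acetylene, drops to a double bond. The acetyl, methyl and cyclopropyl groups stay on their nitrogens, and the single bond between N9 and N5 stays as drawn.

What is new in the product, `CC(=O)[N:9]1[CH:3]=[CH:7][N:6](C2CC2)[N:5]1C`? You now have a five-membered ring of three nitrogens and two carbons, with a carbon-carbon double bond in it and no formal charge on any atom. N9 and N6 each hold a new bond to carbon, and C7 and C3 each keep their one hydrogen.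

The geometries come from B3LYP-D3(BJ)/def2-SVP; the barriers, electronic energies in the gas phase, count from the separated molecules. Between M06-2X/def2-TZVP and ωB97M-V/def2-TZVP this step's barrier moves by -0.8 kcal/mol: from 14.7 kcal/mol to 13.9 kcal/mol. For that change the class's median is -0.9 kcal/mol over 255 steps computed alike; eight of ten lie between -1.7 kcal/mol and -0.2 kcal/mol; this step lies inside that span. What to allow for on a next step of this class computed alike: 0.8 kcal/mol around the barrier at M06-2X/def2-TZVP with the class's median added, as in eight of ten or more of these steps. Held against this step: the sum, 13.8 kcal/mol, lies 0.1 kcal/mol from the barrier at ωB97M-V/def2-TZVP, 13.9 kcal/mol: inside the allowance.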